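Notes to self: ketene plus propyne, two members. Methoxymethyl member as drawn: `COC[C:7](COC)=[C:9]=O.C[C:6]#[CH:8]>>COC[C:7]1(COC)[C:9](=O)[C:6](C)=[CH:8]1`. Bromo member as drawn: `O=[C:9]=[C:7](Br)Br.C[C:6]#[CH:8]>>C[C:6]1=[CH:8][C:7](Br)(Br)[C:9]1=O`. Labels before anything else. C7 is the ketene carbon that carries the substituents, C9 is the carbonyl carbon, C6 is the alkyne carbon with the methyl group, and C8 is the terminal alkyne carbon with its hydrogen. The one change sits on C7: two bromines in one member, two methoxymethyl groups in the other. Those groups stand directly on an atom that picks up a new bond: C7-C8 forms, and so does C9-C6. C7-C9 drops to a single bond, and C6-C8 drops from a triple to a double bond. The oxygen of each methoxymethyl group is one carbon removed from C7. Each product is a four-membered ring ketone.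

The forecaster reasoned that the two bromines would pull electron density away from C7 and make C9 a better acceptor for the alkyne. It mistook the methoxymethyl groups for weak inductive donors, though their oxygens make them weakly withdrawing by induction, and so expected them to make the ketene a weaker electrophile. The forecaster pictured those groups getting in the way of the incoming propyne. The forecaster concluded that the bromo member would have the lower barrier, and it guessed the size of the gap too.

One convention before any numbers: energies are given in electronic energy at ωB97M-V/def2-TZVP//B3LYP-D3(BJ)/def2-SVP in the gas phase, unless something else is named, and a barrier is counted from the separated molecules. Now the barriers. The blind forecast that the bromo member would have the lower barrier holds: the barrier in electronic energy above the separated molecules at ωB97M-V/def2-TZVP//B3LYP-D3(BJ)/def2-SVP in the gas phase for the methoxymethyl member, 32.3 kcal/mol, is higher than that for the bromo member, 23.1 kcal/mol. The gap next. The blind forecast of 4.0 kcal/mol for the gap by which the bromo member would lie below the other, both barriers taken in electronic energy above the separated molecules at ωB97M-V/def2-TZVP//B3LYP-D3(BJ)/def2-SVP in the gas phase, came out 5.2 kcal/mol too small. Member to member, the barrier in electronic energy above the separated molecules at ωB97M-V/def2-TZVP//B3LYP-D3(BJ)/def2-SVP in the gas phase of the methoxymethyl member lies 9.2 kcal/mol above that of the bromo member.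

Now each saddle point, bond by bond. For the share of change in a bond, the bond orders are of Wiberg's kind, in the IAO basis, at B3LYP-D3(BJ)/def2-SVP. The varied groups sit on C7. The bond to ask about now is C7-C8. C7-C8 at the transition state of the bromo member, 2.69 Å, is longer than that bond at the transition state of the methoxymethyl member, 2.55 Å. On bond order, the share of its change in bond order that C7-C8 has made at the transition state of the methoxymethyl member, 28%, is larger than that at the transition state of the bromo member, 18%.

Then the other new bond, C9-C6. C9-C6 at the transition state of the bromo member, 1.69 Å, is longer than that bond at the transition state of the methoxymethyl member, 1.64 Å. On its bond order, C9-C6 has made 60% of its change in bond order at the transition state of the bromo member, and C9-C6 has made 65% of its change in bond order at the transition state of the methoxymethyl member.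

Inside each member the two new bonds can be set against each other. C9-C6 is further along than C7-C8 at the transition state of the bromo member, and the transition state of the bromo member is early. At the transition state of the methoxymethyl member, C9-C6 is further along than C7-C8, and the transition state of the methoxymethyl member is central.

Where the step ends: the reaction energy in electronic energy between the separate, relaxed molecules of the two sides at ωB97M-V/def2-TZVP//B3LYP-D3(BJ)/def2-SVP in the gas phase for the methoxymethyl member, -40.6 kcal/mol, is higher than that for the bromo member, -52.1 kcal/mol. Same two members, second set of barriers: the barrier in electronic energy above the separated molecules at B3LYP-D3(BJ)/def2-SVP in the gas phase for the bromo member, 16.8 kcal/mol, is lower than that for the methoxymethyl member, 25.9 kcal/mol.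

Which way does the barrier go with the C7-C8 distance at the transition state in this pair?

In this pair the lower barrier in electronic energy above the separated molecules at ωB97M-V/def2-TZVP//B3LYP-D3(BJ)/def2-SVP in the gas phase goes with the longer C7-C8 distance at the transition state.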